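`CO[C@@H]1[C@@H]([N+](=O)[O-])[C@H:9]2[CH:7]=[CH:1][C@@H:5]1[C:8](=O)[O:6]2`

The bonds to break are C5-C8 and C9-O6, and none is made, in `CO[C@@H]1[C@@H]([N+](=O)[O-])[C@H:9]2[CH:7]=[CH:1][C@@H:5]1[C:8](=O)[O:6]2>>O=[C:8]=[O:6].CO[C@@H]1[C@@H]([N+](=O)[O-])[CH:9]=[CH:7][CH:1]=[CH:5]1`: what is the barrier of this step in two kinds of calculation, where does it stand among its class, and what allowance belongs to a next step of that class?

The step drawn here, read from left to right, is a retro-Diels-Alder loss of carbon dioxide from the bicyclic adduct of a 2-pyrone and an alkene.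

The reactant `CO[C@@H]1[C@@H]([N+](=O)[O-])[C@H:9]2[CH:7]=[CH:1][C@@H:5]1[C:8](=O)[O:6]2` is a bicycle. Its six-membered carbocycle runs through C5, C1, C7, C9 and the two carbons that bear the methoxy and nitro groups, and a lactone bridge of C8 and O6 spans C5 and C9. C8 carries a carbonyl oxygen besides O6. C5 bears one hydrogen and is joined to the carbon with the methoxy group; C9 bears one hydrogen and is joined to the carbon with the nitro group. C1 and C7 share the double bond of the ring, and each bears one hydrogen.

C8 and O6 leave as carbon dioxide `O=[C:8]=[O:6]`, where O6-C8 rises to a double bond. The carbocycle emerges as the diene `CO[C@H]1[CH:5]=[CH:1][CH:7]=[CH:9][C@@H]1[N+](=O)[O-]`: C5-C1 and C7-C9 rise to double bonds, and C1-C7 drops to a single bond.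

Gas phase, electronic energies, barriers from the reactant at its lowest located minimum; the geometries come from B3LYP-D3(BJ)/def2-SVP.

This step's barrier reads 40.5 kcal/mol at M06-2X/def2-TZVP and 39.6 kcal/mol at ωB97M-V/def2-TZVP, a move by -0.9 kcal/mol.

That move has a median of -0.5 kcal/mol in its class (244 steps computed alike) and runs from -0.7 kcal/mol to -0.2 kcal/mol in eight of ten: this step lies under the lower end of that span.

The barrier at ωB97M-V/def2-TZVP of a next step computed alike is estimated by its barrier at M06-2X/def2-TZVP with the class's median added, give or take 0.3 kcal/mol: it held in eight of ten or more of these steps.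

If nothing is added, this step's barrier at M06-2X/def2-TZVP is 0.9 kcal/mol off the one at ωB97M-V/def2-TZVP; adding the median gives 40.0 kcal/mol and leaves 0.4 kcal/mol: outside the allowance.

This step is not among the 244 steps counted.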